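`C[C:9]#[N+:3][CH2-:2].C[C:5](C=O)=[CH2:1]`

Question: what does exchanging the formyl group on C5 for a methylthio group do to the barrier of this ring closure, and what differs at the transition state?

Answer: the formyl member is drawn as `C[C:9]#[N+:3][CH2-:2].C[C:5](C=O)=[CH2:1]>>C[C:9]1=[N:3][CH2:2][CH2:1][C@:5]1(C)C=O`. In the alkene `[CH2:1]=[C:5](C)C=O`, C5 carries a methyl group and the formyl group, and C1 is a methylene end. In the methylthio member the alkene is `[CH2:1]=[C:5](C)SC`, with sulfur bound directly to C5 in the same position. The partner in both members is `[CH2-:2][N+:3]#[C:9]C`: C9 bears a methyl group and is joined to N3, which is joined to the methylene end C2. C9-C5 forms at one alkene carbon, C2-C1 forms at the other, C9-N3 drops from a triple to a double bond, and C5-C1 drops to a single bond. The varied group stands on an atom that gains a bond. Each product holds a five-membered ring.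

The forecaster reasoned that the barrier would hang mainly on how well the alkene accepts electron density at C1 from the electron-rich C2. The forecaster thought that the formyl group would pull density out of the alkene and stabilize negative character at C5. It expected sulfur to donate its lone pair into the alkene and to make C1 less willing to accept C2. The forecaster concluded that the formyl member should have the lower barrier. It guessed a size for the gap as well.

The setting, unless another is named: electronic energy, ωB97M-V/def2-TZVP//B3LYP-D3(BJ)/def2-SVP, the gas phase, with a barrier measured from the separated molecules. The blind forecast that the formyl member would have the lower barrier holds: the barrier in electronic energy above the separated molecules at ωB97M-V/def2-TZVP//B3LYP-D3(BJ)/def2-SVP in the gas phase for the methylthio member, 5.7 kcal/mol, is higher than that for the formyl member, -0.3 kcal/mol. Across the pair, the barrier in electronic energy above the separated molecules at ωB97M-V/def2-TZVP//B3LYP-D3(BJ)/def2-SVP in the gas phase of the methylthio member lies 6.0 kcal/mol above that of the formyl member. As to the size of that gap, the blind forecast of 7.0 kcal/mol for the gap by which the formyl member would lie below the other, both barriers taken in electronic energy above the separated molecules at ωB97M-V/def2-TZVP//B3LYP-D3(BJ)/def2-SVP in the gas phase, came out 1.0 kcal/mol too large, which counts as a hit.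

Now the two transition states. Charges are IAO charges and bond orders are Wiberg bond orders in the IAO basis, at B3LYP-D3(BJ)/def2-SVP. The varied group stands on C5, and the bond to ask about next is C9-C5. C9-C5 at the transition state of the formyl member, 2.60 Å, is longer than that bond at the transition state of the methylthio member, 2.43 Å. The other new bond, C2-C1, joins the two methylene ends. C2-C1 at the transition state of the formyl member, 2.44 Å, is shorter than that bond at the transition state of the methylthio member, 2.49 Å. Each member can then be read on its own. In the formyl member, C9-C5 at the transition state of the formyl member, 2.60 Å, is longer than C2-C1, 2.44 Å. In the methylthio member, C2-C1 at the transition state of the methylthio member, 2.49 Å, is longer than C9-C5, 2.43 Å, and C2-C1 and C9-C5 are about equally far along at the transition state of the methylthio member. The transition state is early in both members.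

The charges on the reacting carbons are the next thing to set side by side. On the alkene, the charge on C5 at the transition state of the formyl member, -0.04 e, is more positive than that at the transition state of the methylthio member, -0.10 e, and the charge on C1 at the transition state of the methylthio member, -0.32 e, is more negative than that at the transition state of the formyl member, -0.28 e. On the three-atom unit, the charge on C9 at the transition state of the methylthio member, 0.06 e, is more negative than that at the transition state of the formyl member, 0.11 e, and the charge on C2 at the transition state of the formyl member, -0.27 e, and that at the transition state of the methylthio member, -0.25 e, are about the same.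

The step ends in the ring products. The reaction energy in electronic energy between the separate, relaxed molecules of the two sides at ωB97M-V/def2-TZVP//B3LYP-D3(BJ)/def2-SVP in the gas phase for the methylthio member, -78.6 kcal/mol, is lower than that for the formyl member, -73.8 kcal/mol.

Does the barrier go along with the C9-C5 distance at the transition state in this pair?

In this pair the lower barrier in electronic energy above the separated molecules at ωB97M-V/def2-TZVP//B3LYP-D3(BJ)/def2-SVP in the gas phase goes with the longer C9-C5 distance at the transition state.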